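`N[C:8](=O)[CH:3]1[C:9](=O)[O:5][NH:1]1`

Student: Where on the path does the carboxamide group leave C3 in this ring opening, and how high is the top?

Tutor: Begin with the drawing, `N[C:8](=O)[CH:3]1[C:9](=O)[O:5][NH:1]1>>N[C:8](=O)/[C:9]([O-])=[CH:3]\[NH+:1]=[O:5]`. The reactant `N[C:8](=O)[CH:3]1[NH:1][O:5][C:9]1=O` is a ring of four atoms: C3, C9, O5 and N1. C9 is a carbonyl carbon and is joined to the ring oxygen O5. O5 is joined to N1, which carries a hydrogen. C3 sits between N1 and C9 and bears the carboxamide group through its carbon C8. In the product `N[C:8](=O)/[C:9]([O-])=[CH:3]\[NH+:1]=[O:5]` the ring is open. C9-O5 breaks, C3-C8 breaks, and C9-C8 forms, so the carboxamide group ends up on the neighbouring carbon. As drawn, the product carries a singly bonded negative oxygen on C9, a double bond between C3 and C9, and a positive N1 that is doubly bonded to O5. At the transition state the reacting atoms form a ring of five atoms.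

A forecaster who saw only the structures reasoned as follows. The forecaster mistook the ring bond from the carbonyl carbon to the oxygen for the weakest one, which in this ring is N1-O5. It reasoned that cleavage of C9-O5 would leave C9 short of electrons, and that only then would the carboxamide group have a motive to move over. The ring bond was therefore expected to stretch at the start, with the migration expected to come as a second stage through the same transition state. The forecaster judged that a charge-separated product without any surrounding medium should lie high in energy. From this it expected a transition state close to the product, and it guessed a barrier to go with a ring opening combined with an acyl-type shift.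

Now walk along the computed path. Two conventions are needed: the level is B3LYP-D3(BJ)/def2-SVP in the gas phase and the energies are given in electronic energy, unless something else is named; a barrier is counted from the minimum at the reactant end of the path; and the bond orders are of Wiberg's kind, in the IAO basis.

Look at the exocyclic bond on C3 and at the ring bond on C9 side by side: at 24% of the stretch of the path in which the bonds change the electronic energy at B3LYP-D3(BJ)/def2-SVP in the gas phase is 41.1 kcal/mol above the minimum at the reactant end of the path, with C9-C8 at 2.21 Å (bond order 0.11), C9-O5 at 1.42 Å (0.95), C3-C8 at 2.03 Å (0.54). As for the sequence of these two breaking bonds, along the path C9-O5 lags behind C3-C8. So the guess that the ring bond would stretch before the carboxamide group began to leave C3 does not hold. The top of the path is a 55.4 kcal/mol barrier in electronic energy above the minimum at the reactant end of the path at B3LYP-D3(BJ)/def2-SVP in the gas phase. On the same geometry the calculation gives a 60.1 kcal/mol barrier in electronic energy above the minimum at the reactant end of the path at ωB97M-V/def2-TZVP//B3LYP-D3(BJ)/def2-SVP in the gas phase.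

Beyond the top, watch where C8 has settled and what remains between C9 and O5. The end of the stretch answers that: at 100% of the stretch of the path in which the bonds change the electronic energy at B3LYP-D3(BJ)/def2-SVP in the gas phase is 29.9 kcal/mol above the minimum at the reactant end of the path, with C9-C8 at 1.58 Å (bond order 0.84), C9-O5 at 2.22 Å (0.11), C3-C8 at 2.46 Å (0.01).

That leaves the forecast to be checked. The blind forecast of 42.0 kcal/mol for the barrier in electronic energy above the minimum at the reactant end of the path at B3LYP-D3(BJ)/def2-SVP in the gas phase was 13.4 kcal/mol too low. On the ring bond and the new bond, the blind forecast that C9-O5 would change before C9-C8 along the path has the numbers leaning against it: early in the stretch they put C9-C8 slightly ahead, though not by enough on every measure for a firm call. Concerning the place of the saddle point: the forecast that the transition state would be late does not hold: judged by how far the bond changes have come, the transition state is central. And for the form of the path as a whole, the forecast that the path would run in two stages does not hold: along the path the bonds change in one stage.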